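Here is what the forecaster saw: `C[C:6](=O)[O:7]/[C:5](C)=[CH:3]\[C:9](C1OCCO1)=[O:8]>>C[C:6](=O)[O:8]/[C:9](C1OCCO1)=[CH:3]\[C:5](C)=[O:7]`.

The forecaster thought of an acyl carbon on the move: C6 should leave the enol oxygen O7 and should then be captured by the ketone oxygen O8. As drawn, from left to right, this step is a 1,5-shift of an acyl group between the two oxygens of an enol ester of a 1,3-dicarbonyl compound.

What can be read off the drawing is plain enough. On the left, O7 joins C6 to C5, C5 carries the methyl group and is double-bonded to C3, and C3 is bonded to C9, the ketone carbon that bears the dioxolane ring. On the right, O8 carries the acetyl group, C9 and C3 share the double bond, and C5 is the ketone carbon. So O8-C6 forms and O7-C6 breaks, while C9-C3 and C5-O7 rise to double bonds and O8-C9 and C3-C5 drop to single bonds.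

The drawing leaves three things open. Where on the path does the transition state lie? How long are the two carbon-oxygen bonds there? How high does it stand?

The forecaster reasoned that both sides were enol esters of one dicarbonyl compound and that the overall energy change should be close to neutral. It judged the methyl group on C5 and the dioxolane carbon on C9 to be modest donors both, mistakenly in the case of the dioxolane carbon, whose two oxygens make it inductively electron-withdrawing, and it argued that the saturated ring would hardly perturb the carbonyl system. From this the forecaster expected a transition state near the middle of the path. The two carbon-oxygen bonds should be similar in length there, with O8-C6 a little the longer. The forecaster reasoned that O8 would start as a carbonyl oxygen and that C6 would be only partly pyramidalized. Each bond should have the length of a contact with a carbon neither fully bonded nor released. The forecaster argued that the ester carbonyl would have to bend out of conjugation and that two partial bonds would have to be held at once. It reasoned as well that no charge separation would be needed and that the geometry would be favourable.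

Start with the bond that goes, and with a reference for it. The calculation has O7-C6 measuring 1.38 Å at the reactant end of the path. The optimised saddle point has O7-C6 measuring 1.74 Å at the transition state. The forecast of 1.90 Å for O7-C6 came out 0.16 Å too long.

Now the incoming oxygen. The product carries O8-C6 measuring 1.38 Å at the product end of the path, and the saddle point carries O8-C6 measuring 1.75 Å at the transition state. The forecast of 1.98 Å for O8-C6 came out 0.23 Å too long. O8-C6 at the transition state, 1.75 Å, and O7-C6, 1.74 Å, are about the same.

A distance alone leaves open how much bonding each contact holds, so a second measure is needed. The bond orders are of Wiberg's kind, in the IAO basis and the charges are IAO charges, at B3LYP-D3(BJ)/def2-SVP. Around the acetyl carbon, the saddle point shows O8-C6 with a bond order of 0.47 at the transition state and O7-C6 with a bond order of 0.48. On the C9 side of the chain stand C9-C3 with a bond order of 1.38 and O8-C9 with a bond order of 1.41. On the C5 side stand C3-C5 with a bond order of 1.34 and C5-O7 with a bond order of 1.41.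

How much of the journey do those values represent? O8-C6 has covered 47% of the way to its product bond order, and O7-C6 has covered 52% of the way to its product bond order. On average the two forming and breaking bonds stand at 49% of their change in bond order. The blind forecast that the transition state would be central holds: the transition state is central. Along the path the bonds change in one stage.

What do the atoms at the centre of the change carry? The acetyl carbon has 0.55 e on C6 at the reactant end of the path and 0.55 e on C6 at the transition state. The oxygen that lets go has -0.33 e on O7 at the reactant end of the path and -0.39 e on O7 at the transition state. The oxygen that takes over has -0.42 e on O8 at the reactant end of the path and -0.38 e on O8 at the transition state.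

That leaves the energy, and the convention has to be fixed before any figure means anything. What follows is electronic energy at ωB97M-V/def2-TZVP on geometries from B3LYP-D3(BJ)/def2-SVP in the gas phase wherever nothing else is named, with each barrier counted from the reactant at its lowest located minimum. What separates the two sides? The calculation has a reaction energy in electronic energy between the separate, relaxed molecules of the two sides at ωB97M-V/def2-TZVP//B3LYP-D3(BJ)/def2-SVP in the gas phase that comes to -2.0 kcal/mol.

Does a surrounding medium matter to the climb? Going from the gas phase to the SMD (solvation model based on density) continuum model of toluene at B3LYP-D3(BJ)/def2-SVP, in electronic energy, moves the barrier, counted from the reactant at its lowest located minimum, by 0.4 kcal/mol, which counts as about the same. For the polar case, going from the gas phase to the SMD (solvation model based on density) continuum model of acetonitrile at B3LYP-D3(BJ)/def2-SVP, in electronic energy, moves the barrier, counted from the reactant at its lowest located minimum, by 0.2 kcal/mol, which counts as about the same.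

And how much rests on the choice of method? With the saddle point and the minima on both sides kept as optimised at B3LYP-D3(BJ)/def2-SVP, the barrier in electronic energy above the reactant at its lowest located minimum in the gas phase comes to 12.9 kcal/mol at B3LYP-D3(BJ)/def2-SVP, 12.0 kcal/mol at B3LYP/6-31G(d), 16.7 kcal/mol at M06-2X/6-311+G(d,p), 12.5 kcal/mol at PBE0-D3(BJ)/def2-SVP and 14.6 kcal/mol at ωB97M-V/def2-TZVP. The blind forecast of 30.0 kcal/mol for the barrier in electronic energy above the reactant at its lowest located minimum at ωB97M-V/def2-TZVP//B3LYP-D3(BJ)/def2-SVP in the gas phase came out 15.4 kcal/mol too high.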